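Before any number is worth having, it pays to see what the drawing alone allows one to say. The reactant is `C/[C:4](O)=[N:6]/[C:7](O)=[CH:2]\C`. Its backbone runs from C4 through N6 to C7 and on to C2. C4 carries a methyl group and a hydroxyl group and is drawn with a double bond to N6. C7 carries a hydroxyl group, is drawn with a single bond to N6 and with a double bond to C2. C2 bears one hydrogen and a methyl group.

The product is `C[C:4]1(O)[N:6]2[C:7]1(O)[CH:2]2C`. In it, C4, N6 and C7 make one three-membered ring, and N6, C7 and C2 make another; the two rings share the edge between N6 and C7. Two bonds form: C7-C4 closes one ring and C2-N6 closes the other. In the drawing C7-C2 drops to a single bond, and C4-N6 drops to a single bond as well. All substituents stay where they were.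

What has to be known, then? Do the two ring closures change as a pair or in sequence? Where on the path does the transition state lie? How high is the climb, and what does the molecule look like as the bond changes end?

None of this can be discussed until the terms are fixed. On the bonding measures, charges are IAO charges and bond orders are Wiberg bond orders in the IAO basis. On the energies, unless something else is named, an energy here is an electronic energy at B3LYP-D3(BJ)/def2-SVP in the gas phase, and a barrier is counted from the minimum at the reactant end of the path.

The question of sequence comes up at once, and here the computed path is plain: along the path C7-C4 changes before C2-N6.

Next, the top of the path. What there is to look at in the molecule at that place is the pair of closing contacts, C7-C4 and C2-N6, each with its length and its bond order. The optimised saddle point gives these values: 58% into the stretch of the path in which the bonds change, the electronic energy at B3LYP-D3(BJ)/def2-SVP in the gas phase stands at 88.2 kcal/mol above the minimum at the reactant end of the path; C7-C4 is 1.56 Å long (bond order 0.77), C2-N6 is 2.24 Å long (0.45).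

How high is that as a barrier, and does the figure depend on the method? The path's own level yields a barrier in electronic energy above the minimum at the reactant end of the path at B3LYP-D3(BJ)/def2-SVP in the gas phase that comes to 88.2 kcal/mol. A single-point energy on the same geometries returns a barrier in electronic energy above the minimum at the reactant end of the path at ωB97M-V/def2-TZVP//B3LYP-D3(BJ)/def2-SVP in the gas phase that comes to 83.7 kcal/mol.

One question is still open: where do the two ring bonds stand, and where does the energy stand, close to the end of the stretch? The same two contacts are the things to inspect again, with the energy beside them. Close to the product end, 98% into the stretch of the path in which the bonds change, the electronic energy at B3LYP-D3(BJ)/def2-SVP in the gas phase stands at 64.0 kcal/mol above the minimum at the reactant end of the path; C7-C4 is 1.47 Å long (bond order 0.94), C2-N6 is 1.69 Å long (0.83).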